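Before any number is believed, it is worth asking what the drawing alone says. In `[H]/[N:6]=[CH:9]\C` the carbon C9 carries a methyl group and a hydrogen and is double-bonded to N6, which bears one hydrogen. In `C/[CH:5]=[C:3](\C)[NH2:7]` the carbon C5 carries a methyl group and a hydrogen; its neighbour C3 carries a methyl group and the amino nitrogen N7, and H7 is one of the hydrogens on N7. The product is `[H]/[N:7]=[C:3](\C)[CH:5](C)[CH:9](C)[NH2:6]`.

What has to change? C5-C9 forms and H7-N6 forms, while N7-H7 breaks. C3-C5 drops to a single bond, C3-N7 rises to a double bond, and C9-N6 drops to a single bond. At the saddle point the reacting atoms form a ring of six atoms: C5, C9, N6, H7, N7 and C3.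

The saddle point and the minima on both sides were optimised at B3LYP-D3(BJ)/def2-SVP in the gas phase; every other level is a single point on those structures. How high is the barrier, and how does its value depend on the level that is asked? A convention must be fixed at this point: what follows is electronic energy at B3LYP-D3(BJ)/def2-SVP in the gas phase wherever nothing else is named, with each barrier counted from the separated molecules.

With the geometry's own level, the step has an 11.4 kcal/mol barrier in electronic energy above the separated molecules at B3LYP-D3(BJ)/def2-SVP in the gas phase. What does the dispersion term contribute to that value? Switching it off leaves an 18.9 kcal/mol barrier in electronic energy above the separated molecules at B3LYP/def2-SVP//B3LYP-D3(BJ)/def2-SVP in the gas phase. What do the two remaining levels say of the same step? One single point returns an 18.3 kcal/mol barrier in electronic energy above the separated molecules at M06-2X/def2-TZVP//B3LYP-D3(BJ)/def2-SVP in the gas phase. The other returns a 19.6 kcal/mol barrier in electronic energy above the separated molecules at ωB97M-V/def2-TZVP//B3LYP-D3(BJ)/def2-SVP in the gas phase.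

Now the differences, each stated against the geometry's own level. For the dispersion term, at B3LYP-D3(BJ)/def2-SVP, in electronic energy, the D3(BJ) dispersion term lowers the barrier, counted from the separated molecules, by 7.5 kcal/mol. Next, going from B3LYP-D3(BJ)/def2-SVP to M06-2X/def2-TZVP//B3LYP-D3(BJ)/def2-SVP, in electronic energy in the gas phase, raises the barrier, counted from the separated molecules, by 6.9 kcal/mol. Finally, going from B3LYP-D3(BJ)/def2-SVP to ωB97M-V/def2-TZVP//B3LYP-D3(BJ)/def2-SVP, in electronic energy in the gas phase, raises the barrier, counted from the separated molecules, by 8.2 kcal/mol.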